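The question is what sits at the reacting atoms of this step, and which bonds form and break between which named atoms. To the left of the arrow in `Cc1ccc[n:4]c1.Clc1ccc([C:5](=[O:9])[O:6][OH:1])cc1>>Cc1ccc[n+:4]([O-:1])c1.Clc1ccc([C:5]([OH:9])=[O:6])cc1`, N4 is the nitrogen of a six-membered ring, flanked by two ring carbons that each carry a hydrogen, and one of these two is joined to the ring carbon bearing the methyl group. N4 itself carries no hydrogen and no other substituent. In the peracid, C5 stands on a benzene ring with a chlorine atom at the opposite ring position; C5 also holds O9 by a double bond and O6 by a single bond, O6 is joined to O1, and O1 carries H1.

The step drawn here, read from left to right, is an oxidation of a pyridine at nitrogen to its N-oxide by a peracid.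

The oxygen that N4 takes up is O1, the end oxygen of the peroxy unit. Two bonds form and two break. N4-O1 forms and O1-O6 breaks: O1 passes from O6 to N4. O1-H1 breaks and H1-O9 forms: H1 passes from O1 to O9. At C5, O6-C5 rises to a double bond and C5-O9 drops to a single bond. The product from the ring carries a formal positive charge on N4 and a formal negative charge on O1, and is neutral overall. The other product is a carboxylic acid, with O6 as its carbonyl oxygen and O9 as its hydroxyl oxygen.

The zero of every barrier is the separated molecules; one level serves throughout, B3LYP-D3(BJ)/def2-SVP, and the energies are electronic; the structures are the gas-phase ones throughout, and a solvent model is laid on them in single-point calculations. This step's barrier stands at 9.3 kcal/mol in the gas phase and at 4.3 kcal/mol in a conductor-like polarizable continuum model of acetonitrile: a change of -5.0 kcal/mol. Among the steps counted for the class, 56 in all, this change of medium moves the barrier by -4.6 kcal/mol in the median; -5.3 kcal/mol to -3.6 kcal/mol covers eight of ten steps; this step is one of the counted; it lies within that span. Should a further step of the class come up, the barrier in the conductor-like model of acetonitrile is estimated as the one in the gas phase less 4.6 kcal/mol, the margin being 1.0 kcal/mol, the farthest that the span runs from its median; no error of a continuum model is in that margin, only the spread of the shift. With this step's own numbers the rule reads 9.3 kcal/mol less 4.6 kcal/mol, or 4.7 kcal/mol, and the calculation in the conductor-like model of acetonitrile has 4.3 kcal/mol, a distance of 0.4 kcal/mol, inside the margin; the barrier in the gas phase, left as it is, lies 5.0 kcal/mol from the value computed in the conductor-like model of acetonitrile.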